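Start with what the forecaster could see: the structures, the bonds that change, the level and the medium. Every number of the calculation stayed hidden from it. Here is the same drawing for you: `C=CC[N+:7](=[CH2:9])[O-:2].O=C/[CH:3]=[CH:6]/C(F)(F)F>>C=CC[N:7]1[CH2:9][C@H:6](C(F)(F)F)[C@@H:3](C=O)[O:2]1`.

The step drawn here, read from left to right, is a 1,3-dipolar cycloaddition of a nitrone to an alkene.

Partner A is `C=CC[N+:7](=[CH2:9])[O-:2]`, which bears O2, N7 and C9, and partner B is `O=C/[CH:3]=[CH:6]/C(F)(F)F`, which bears C3 and C6.

Now read the drawing with me. In partner A, N7 carries the allyl group and the positive formal charge, O2 carries the negative one, and C9 is a methylene end joined to N7 by a double bond. In partner B, a double bond joins C3 and C6; C3 bears the formyl group and C6 the trifluoromethyl group. The bonds C9-C6 and O2-C3 form, and a ring of five atoms closes.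

What would you say from that view alone? The forecaster reasoned that the aldehyde and the trifluoromethyl group would both pull density out of the alkene. It reasoned that the filled nitrone orbital meeting the empty alkene orbital should control the reaction. The forecaster judged that the empty orbital would be largest at C6, and it mistook C9 for the more nucleophilic end, which in a nitrone is the oxygen. It therefore expected C9-C6 to be the shorter of the two forming bonds at the transition state. It also expected O2-C3 to lag, with C3 stabilised by conjugation to the carbonyl. For the barrier, the forecaster reasoned from the strongly activated alkene and the simple nitrone with its bare methylene end. The forecaster concluded that forming bonds still distant from their final lengths and a strongly exothermic reaction should place the transition state early.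

So open the calculation. What stands at the top of the path? A saddle point with a single imaginary frequency of 371i cm-1. Take the carbon end of the ring: the optimised structure has C9-C6 at 2.05 Å at the transition state, and the forecast of 2.15 Å for C9-C6 proved 0.10 Å too long, which counts as a hit. At the oxygen end, the calculation finds O2-C3 at 2.23 Å. The forecast of 2.40 Å for O2-C3 proved 0.17 Å too long. For scale, look at the finished ring, with C9-C6 at 1.55 Å at the product end of the path and O2-C3 at 1.44 Å.

Lengths alone leave you short of a measure of progress, so bring in bond orders. Charges are IAO charges and bond orders are Wiberg bond orders in the IAO basis, at B3LYP-D3(BJ)/def2-SVP. How far have the two forming bonds come? You can read a bond order of 0.47 for C9-C6 at the transition state and a bond order of 0.28 for O2-C3. Put on a scale, C9-C6 has covered 46% of the way to its product bond order, and O2-C3 has covered 27% of the way to its product bond order. The two forming bonds have made 37% of their change in bond order on average. The blind forecast that the transition state would be early holds: the transition state is early.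

Of the bonds already present, the same structure has a bond order of 1.32 for C9-N7 at the transition state, a bond order of 1.41 for C6-C3 and a bond order of 1.29 for N7-O2. And the motion across the saddle point? In that mode, C9-C6 makes up 85% of the stretching of the two forming bonds in the imaginary mode, and O2-C3 makes up 15% of the stretching of the two forming bonds in the imaginary mode. The path has a single stage, with a synchronicity of 0.73 at the transition state.

Now for the energies. Unless something else is named, barriers are counted from the separated molecules and given in electronic energy, in the gas phase, at ωB97M-V/def2-TZVP//B3LYP-D3(BJ)/def2-SVP.

What does it cost to bend the two molecules into this geometry? The electronic distortion energy of partner B at B3LYP-D3(BJ)/def2-SVP in the gas phase, 11.0 kcal/mol, is smaller than that of partner A, 13.0 kcal/mol. Set against that cost is an electronic interaction energy of -28.8 kcal/mol between the two distorted partners at the transition state at B3LYP-D3(BJ)/def2-SVP in the gas phase. Over the whole step, the calculation arrives at a -37.0 kcal/mol reaction energy at ωB97M-V/def2-TZVP//B3LYP-D3(BJ)/def2-SVP in the gas phase, in electronic energy, between the separate, relaxed molecules of the two sides.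

And how high is the climb? The calculation gives a 2.9 kcal/mol barrier at ωB97M-V/def2-TZVP//B3LYP-D3(BJ)/def2-SVP in the gas phase, in electronic energy, above the separated molecules. The blind forecast of 12.0 kcal/mol for the barrier in electronic energy above the separated molecules at ωB97M-V/def2-TZVP//B3LYP-D3(BJ)/def2-SVP in the gas phase proved 9.1 kcal/mol too high.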